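How high is the barrier to joining these two molecules into one ring, and how much of that ring is present at its top? The step as drawn is `CC[N:5]=[N+:7]=[N-:8].O=S(=O)(c1ccc(Cl)cc1)[C:1]#[N:4]>>CC[n:5]1[n:7][n:8][n:4][c:1]1S(=O)(=O)c1ccc(Cl)cc1`. As drawn, from left to right, this step is a 1,3-dipolar cycloaddition of an organic azide to a cyano group. Partner A is `CC[N:5]=[N+:7]=[N-:8]`, which bears N5, N7 and N8, and partner B is `[N:4]#[C:1]S(=O)(=O)c1ccc(Cl)cc1`, which bears C1 and N4. The product holds a five-membered ring of four nitrogen atoms and one carbon atom. Two bonds form, N5-C1 and N8-N4. The ethyl group sits on N5 and the sulfonyl group on C1. N8 is the terminal atom of the azide chain, with N7 between it and N5, and N4 is the terminal atom of the cyano group. Each partner is thus joined to the other at both of its ends. How long are the two new bonds at the transition state, and how much bonding do they carry there? The calculation places them at N5-C1 at 1.86 Å and N8-N4 at 2.33 Å at the transition state. The closed ring has an N5-C1 distance of 1.35 Å at the product end of the path and an N8-N4 distance of 1.35 Å. By bond order is meant the Wiberg bond order in the IAO basis, by charge the IAO charge, at B3LYP-D3(BJ)/def2-SVP. The bond order of N5-C1 at the transition state, 0.44, is larger than that of N8-N4, 0.25. Two of the multiple bonds inside the forming ring show an N7-N8 bond order of 2.21 at the transition state and a C1-N4 bond order of 2.49. Where on the path does this structure lie? The two forming bonds have made 26% of their change in bond order on average. This is an early transition state. The path runs in one stage. Which partner gives electrons to the other on the way there? Partner A has given up 0.21 e of charge at the transition state, and partner B has taken up 0.21 e of charge at the transition state. What does it cost to bend each partner into its shape? The level is ωB97M-V/def2-TZVP//B3LYP-D3(BJ)/def2-SVP in the gas phase, the energies are given in enthalpy and a barrier is counted from the complex of the two partners, unless something else is named. For the reshaping, the electronic distortion energy of partner A at B3LYP-D3(BJ)/def2-SVP in the gas phase, 17.3 kcal/mol, is larger than that of partner B, 8.8 kcal/mol. Against this cost stands an electronic interaction energy of -20.3 kcal/mol between the two distorted partners at the transition state at B3LYP-D3(BJ)/def2-SVP in the gas phase. The climb itself comes out as a barrier of 18.6 kcal/mol in enthalpy above the complex of the two partners at ωB97M-V/def2-TZVP//B3LYP-D3(BJ)/def2-SVP in the gas phase. Where does the step end? The calculation gives a -36.2 kcal/mol reaction energy in enthalpy between the minima at the two ends of the path at ωB97M-V/def2-TZVP//B3LYP-D3(BJ)/def2-SVP in the gas phase.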